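`COC[C-:4]([C:9](C)=[CH2:3])[N+:2](C)=[CH2:5]`

I start with what is drawn. C4 carries the formal negative charge and a methoxymethyl group, and it is bonded to N2 and to C9. N2 carries the formal positive charge and a methyl group, and a double bond joins it to the methylene end C5. C9 carries a methyl group, and a double bond joins it to the other methylene end, C3. I write the reaction down: `COC[C-:4]([C:9](C)=[CH2:3])[N+:2](C)=[CH2:5]>>COC[C:4]1=[C:9](C)[CH2:3][CH2:5][N:2]1C`. C5 and C3 stand at the two ends of the chain, so C5-C3 is the new bond. C4-C9 rises to a double bond. N2-C5 drops to a single bond, and so does C9-C3. The product holds one five-membered ring, and both formal charges are gone.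

As drawn, from left to right, this step is a 1,5-electrocyclisation of a C-vinyl azomethine ylide.

How high is the climb to the saddle point? How does that height depend on the way I count it? I need a number now. Energies are given in electronic energy at ωB97M-V/def2-TZVP//B3LYP-D3(BJ)/def2-SVP in the gas phase and a barrier is counted from the reactant at its lowest located minimum, unless something else is named. The calculation finds a barrier of 7.5 kcal/mol at ωB97M-V/def2-TZVP//B3LYP-D3(BJ)/def2-SVP in the gas phase, in electronic energy, above the reactant at its lowest located minimum.

Now I go through the kinds of energy. Zero-point energy is the energy of vibration that a molecule keeps even at absolute zero. With that term included, I arrive at a barrier of 6.5 kcal/mol at ωB97M-V/def2-TZVP//B3LYP-D3(BJ)/def2-SVP in the gas phase, in electronic energy with zero-point energy, above the reactant at its lowest located minimum. For enthalpy, I write down a barrier of 6.4 kcal/mol at ωB97M-V/def2-TZVP//B3LYP-D3(BJ)/def2-SVP in the gas phase, in enthalpy, above the reactant at its lowest located minimum. Free energy is next, and I note a barrier of 6.4 kcal/mol at ωB97M-V/def2-TZVP//B3LYP-D3(BJ)/def2-SVP in the gas phase, in free energy (harmonic, 1 atm), above the reactant at its lowest located minimum. I change the treatment of the low modes and have a barrier of 6.4 kcal/mol at ωB97M-V/def2-TZVP//B3LYP-D3(BJ)/def2-SVP in the gas phase, in free energy (low modes after Grimme, 1 atm), above the reactant at its lowest located minimum. I go back to the harmonic treatment, change the standard state and get a barrier of 6.4 kcal/mol at ωB97M-V/def2-TZVP//B3LYP-D3(BJ)/def2-SVP in the gas phase, in free energy (harmonic, 1 M), above the reactant at its lowest located minimum. With both changes in place, I reach a barrier of 6.4 kcal/mol at ωB97M-V/def2-TZVP//B3LYP-D3(BJ)/def2-SVP in the gas phase, in free energy (low modes after Grimme, 1 M), above the reactant at its lowest located minimum. As a shift, going from electronic energy to free energy (low modes after Grimme, 1 M) at B3LYP-D3(BJ)/def2-SVP in the gas phase lowers the barrier, counted from the reactant at its lowest located minimum, by 1.1 kcal/mol.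

Now I keep the geometries and change the level. In the calculation, on the geometries optimised at B3LYP-D3(BJ)/def2-SVP, the saddle point's and those of the minima on both sides, the barrier in electronic energy above the reactant at its lowest located minimum in the gas phase comes to 8.3 kcal/mol at B3LYP-D3(BJ)/def2-SVP, 8.3 kcal/mol at M06-2X/6-31G(d), 7.7 kcal/mol at PBE0-D3(BJ)/def2-TZVP and 7.5 kcal/mol at ωB97M-V/def2-TZVP. I take the shifts one at a time. For the first, set against B3LYP-D3(BJ)/def2-SVP, M06-2X/6-31G(d)//B3LYP-D3(BJ)/def2-SVP moves the barrier, counted from the reactant at its lowest located minimum, by 0.0 kcal/mol: the two values count as about the same; both barriers are in electronic energy in the gas phase. Then, set against B3LYP-D3(BJ)/def2-SVP, PBE0-D3(BJ)/def2-TZVP//B3LYP-D3(BJ)/def2-SVP moves the barrier, counted from the reactant at its lowest located minimum, by 0.6 kcal/mol: the two values count as about the same; both barriers are in electronic energy in the gas phase.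

Where does the step lead? The closure has a -50.9 kcal/mol reaction energy at ωB97M-V/def2-TZVP//B3LYP-D3(BJ)/def2-SVP in the gas phase, in electronic energy, between the minima at the two ends of the path. It also shows a -45.0 kcal/mol reaction energy at B3LYP-D3(BJ)/def2-SVP in the gas phase, in electronic energy, between the minima at the two ends of the path.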